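`C[C:8]1=[CH:7][CH2:4][S:2](=O)(=O)[CH2:10][CH:3]=[C:9]1c1ccncc1`

The sulfur S2 carries two oxygens and stands between two methylene groups, C4 and C10, and each methylene group is bonded to an alkene carbon bearing one hydrogen, C7 on one side and C3 on the other: `C[C:8]1=[CH:7][CH2:4][S:2](=O)(=O)[CH2:10][CH:3]=[C:9]1c1ccncc1>>C/[C:8]([CH:7]=[CH2:4])=[C:9](\c1ccncc1)[CH:3]=[CH2:10].O=[S:2]=O`. The step drawn here, read from left to right, is a cheletropic loss of sulfur dioxide from a 2,7-dihydrothiepine 1,1-dioxide to a hexa-1,3,5-triene whose middle double bond is cis along the chain. In the triene that forms, the chain runs cis through the middle double bond, so the two other groups on that bond, one of them a methyl group, stand cis to each other; whether the bond is labelled E or Z depends only on the priority ranks of its groups. The reactant `C[C:8]1=[CH:7][CH2:4][S:2](=O)(=O)[CH2:10][CH:3]=[C:9]1c1ccncc1` holds a ring of seven members, six carbons and one sulfur. Its two ring double bonds, C7-C8 and C9-C3, are joined through the single bond C8-C9. C8 bears a methyl group, and C9 bears a pyridine ring, attached through the ring carbon opposite the ring nitrogen. The two sides of the sulfur differ as drawn: the stretch from C4 through C7 ends at the methyl-bearing carbon, and the stretch from C10 through C3 ends at the pyridine-bearing carbon. Two molecules stand on the product side. The first, `[CH2:4]=[CH:7]/[C:8](C)=[C:9](\[CH:3]=[CH2:10])c1ccncc1`, is an open chain of six carbons running from C4 through C7, C8, C9 and C3 to C10, with methylene ends at C4 and C10. The second, `O=[S:2]=O`, is sulfur dioxide, in which S2 is bonded to two oxygens and to no carbon. Two bonds break: C4-S2 and C10-S2. At the chain ends, C4-C7 rises to a double bond, and C3-C10 rises to a double bond. C8-C9, which joins the methyl-bearing and the pyridine-bearing carbons, also rises to a double bond. C7-C8 drops to a single bond, and C9-C3 drops to a single bond. By reaction energy is meant the difference between the separate, relaxed molecules of the two sides; the energies are electronic, in the gas phase; one set of geometries, optimised at B3LYP-D3(BJ)/def2-SVP, serves both levels. At B3LYP/def2-SVP this step's reaction energy is 7.5 kcal/mol; at B3LYP-D3(BJ)/def2-SVP it is 16.0 kcal/mol: a shift of +8.5 kcal/mol. In this class, with 137 steps counted, the same change of level shifts the reaction energy by +8.9 kcal/mol in the median, by +8.4 kcal/mol to +9.9 kcal/mol in eight of ten; this step, one of those counted, lies inside that span. For a further step of this class, the class's rule gives that step's reaction energy at B3LYP-D3(BJ)/def2-SVP as the one at B3LYP/def2-SVP plus 8.9 kcal/mol; 1.0 kcal/mol is the margin (how far that span reaches from its median); the margin is on the shift between the two levels alone, not on how accurate either level is. On this step: 7.5 kcal/mol plus 8.9 kcal/mol gives 16.4 kcal/mol; the value computed at B3LYP-D3(BJ)/def2-SVP is 16.0 kcal/mol; the two values lie 0.4 kcal/mol apart, inside the margin. On the same geometries the more reliable ωB97M-V/def2-TZVP gives this step a reaction energy of +23.5 kcal/mol.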